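Student: I keep seeing several barriers quoted for one saddle point, so which number is the barrier of this step?

Tutor: Begin with the ring of five atoms in which the bonds change, and read it from the reaction as drawn: `CC[S@@:1](=O)[O:7][CH2:8][C:6]#[C:2]c1cccc(C(F)(F)F)c1>>CC[S:1](=O)(=[O:7])[C:2](c1cccc(C(F)(F)F)c1)=[C:6]=[CH2:8]`. That ring runs through S1, O7, C8, C6 and C2. On the left, O7 links S1 to the methylene carbon C8, C8 is joined to the alkyne carbon C6, and C2, at the other end of the triple bond, carries the aryl ring with its trifluoromethyl group. C2-S1 forms and C8-O7 breaks. C6-C8 rises to a double bond, O7-S1 rises to a double bond, and C2-C6 drops from a triple to a double bond. As drawn, from left to right, this step is a [2,3] rearrangement of a propargyl sulfinate to an allenyl sulfone.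

Two questions are open. How high does this one saddle point stand in each kind of energy? And from which point does the count begin?

Unless the sentence names something else, read every energy as electronic energy at ωB97M-V/def2-TZVP on geometries from B3LYP-D3(BJ)/def2-SVP in the gas phase and every barrier as measured from the reactant at its lowest located minimum. Take the bare electronic energy as the starting rung: the calculation places the step at a 27.0 kcal/mol barrier above the reactant at its lowest located minimum, in electronic energy at ωB97M-V/def2-TZVP//B3LYP-D3(BJ)/def2-SVP in the gas phase. The next rung on the ladder is a 26.1 kcal/mol barrier above the reactant at its lowest located minimum, in electronic energy with zero-point energy at ωB97M-V/def2-TZVP//B3LYP-D3(BJ)/def2-SVP in the gas phase. Enthalpy comes after that, with a 25.6 kcal/mol barrier above the reactant at its lowest located minimum, in enthalpy at ωB97M-V/def2-TZVP//B3LYP-D3(BJ)/def2-SVP in the gas phase.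

The free energy of activation is the free-energy gap between the saddle point and the reactant, the quantity that enters the rate of a step. The harmonic treatment gives a 28.1 kcal/mol barrier above the reactant at its lowest located minimum, in free energy (harmonic, 1 atm) at ωB97M-V/def2-TZVP//B3LYP-D3(BJ)/def2-SVP in the gas phase. Treating the low modes after Grimme brings a 27.3 kcal/mol barrier above the reactant at its lowest located minimum, in free energy (low modes after Grimme, 1 atm) at ωB97M-V/def2-TZVP//B3LYP-D3(BJ)/def2-SVP in the gas phase. Now turn to the other standard state, where the harmonic treatment gives a 28.1 kcal/mol barrier above the reactant at its lowest located minimum, in free energy (harmonic, 1 M) at ωB97M-V/def2-TZVP//B3LYP-D3(BJ)/def2-SVP in the gas phase. With the low modes after Grimme, that standard state gives a 27.3 kcal/mol barrier above the reactant at its lowest located minimum, in free energy (low modes after Grimme, 1 M) at ωB97M-V/def2-TZVP//B3LYP-D3(BJ)/def2-SVP in the gas phase.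

Now the starting point of the count. Here one molecule rearranges by itself, so the count begins on that molecule. The minimum at the reactant end of the path is a starting point of its own, and from it the step shows a 26.0 kcal/mol barrier above the minimum at the reactant end of the path, in electronic energy at ωB97M-V/def2-TZVP//B3LYP-D3(BJ)/def2-SVP in the gas phase.

Where does the step lead? The step has a reaction energy that comes to -11.2 kcal/mol between the minima at the two ends of the path, in electronic energy at ωB97M-V/def2-TZVP//B3LYP-D3(BJ)/def2-SVP in the gas phase. The calculation also shows a reaction energy that comes to 0.2 kcal/mol between the minima at the two ends of the path, in electronic energy at B3LYP-D3(BJ)/def2-SVP in the gas phase.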